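`O=c1o[cH:3][cH:9][cH:5][cH:8]1.CN(C)C(=O)[CH:4]=[CH2:7]`

Start with what sits on the reacting carbons. In the ring, C3 carries the ring oxygen and C8 stands next to the ring carbonyl. In the alkene, C4 carries the dimethylamide group and C7 is a bare methylene end. As drawn, the reaction is `O=c1o[cH:3][cH:9][cH:5][cH:8]1.CN(C)C(=O)[CH:4]=[CH2:7]>>CN(C)C(=O)[C@H:4]1[C@@H:8]2C(=O)O[C@@H:3]([CH:9]=[CH:5]2)[CH2:7]1`. The step drawn here, read from left to right, is a Diels-Alder reaction of a 2-pyrone with an alkene. Two bonds form, C8-C4 and C3-C7, while C5-C9 rises to a double bond and C4-C7, C3-C9 and C5-C8 drop to single bonds.

The forecaster mistakenly reasoned that the ring oxygen would push electron density toward C3, when its lone pair in fact enriches C9 and C8. It reasoned that the amide carbonyl would leave C7 electrophilic, and, from its mistaken premise about the ring oxygen, that C3 joining C7 would be the matched pairing. The forecaster judged the dimethylamide a weaker acceptor than an ester or aldehyde. It expected moderate activation from that group, because the nitrogen would feed its own carbonyl. It expected the ring to give up delocalization on the way to the transition state, and it expected that to add to the barrier. For the overall energy, the forecaster reasoned that two sigma bonds in place of two pi bonds would favour the product. It expected the lost ring delocalization and the bridged skeleton to take back a good part of that gain.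

Now for the calculation. Barriers are counted from the separated molecules; unless something else is named they are given in electronic energy, in the gas phase, at ωB97M-V/def2-TZVP//B3LYP-D3(BJ)/def2-SVP. This saddle point comes out with a 14.0 kcal/mol barrier in electronic energy above the separated molecules at ωB97M-V/def2-TZVP//B3LYP-D3(BJ)/def2-SVP in the gas phase. The blind forecast of 22.0 kcal/mol for the barrier in electronic energy above the separated molecules at ωB97M-V/def2-TZVP//B3LYP-D3(BJ)/def2-SVP in the gas phase was 8.0 kcal/mol too high.

Zero-point energy is the first correction, and it brings a 15.7 kcal/mol barrier in electronic energy with zero-point energy above the separated molecules at ωB97M-V/def2-TZVP//B3LYP-D3(BJ)/def2-SVP in the gas phase. Enthalpy is next, with a 14.9 kcal/mol barrier in enthalpy above the separated molecules at ωB97M-V/def2-TZVP//B3LYP-D3(BJ)/def2-SVP in the gas phase. Going from electronic energy to enthalpy at B3LYP-D3(BJ)/def2-SVP in the gas phase moves the barrier, counted from the separated molecules, by 0.9 kcal/mol, which counts as about the same. Free energy then shows a 29.9 kcal/mol barrier in free energy (harmonic, 1 atm) above the separated molecules at ωB97M-V/def2-TZVP//B3LYP-D3(BJ)/def2-SVP in the gas phase. Going from electronic energy to free energy (harmonic, 1 atm) at B3LYP-D3(BJ)/def2-SVP in the gas phase raises the barrier, counted from the separated molecules, by 15.9 kcal/mol.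

The treatment of low modes after Grimme gives each vibration an entropy between that of a harmonic oscillator and that of a free rotor, closer to the rotor the softer the vibration, while zero-point energy and enthalpy stay harmonic. That treatment leads to a 30.0 kcal/mol barrier in free energy (low modes after Grimme, 1 atm) above the separated molecules at ωB97M-V/def2-TZVP//B3LYP-D3(BJ)/def2-SVP in the gas phase. The other standard state comes last, and the harmonic treatment there has a 28.0 kcal/mol barrier in free energy (harmonic, 1 M) above the separated molecules at ωB97M-V/def2-TZVP//B3LYP-D3(BJ)/def2-SVP in the gas phase. With the low modes after Grimme, the calculation arrives at a 28.2 kcal/mol barrier in free energy (low modes after Grimme, 1 M) above the separated molecules at ωB97M-V/def2-TZVP//B3LYP-D3(BJ)/def2-SVP in the gas phase.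

The path has a reaction energy of -23.5 kcal/mol in electronic energy between the minima at the two ends of the path at ωB97M-V/def2-TZVP//B3LYP-D3(BJ)/def2-SVP in the gas phase. The path also has a reaction energy of -16.4 kcal/mol in electronic energy between the minima at the two ends of the path at B3LYP-D3(BJ)/def2-SVP in the gas phase. The step has a reaction energy of -32.0 kcal/mol in electronic energy between the separate, relaxed molecules of the two sides at ωB97M-V/def2-TZVP//B3LYP-D3(BJ)/def2-SVP in the gas phase. The blind forecast of -17.0 kcal/mol for the reaction energy in electronic energy between the separate, relaxed molecules of the two sides at ωB97M-V/def2-TZVP//B3LYP-D3(BJ)/def2-SVP in the gas phase was 15.0 kcal/mol too high.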